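In `C[Se@@:8]([CH2:3][C:4]([N+](=O)[O-])=[CH2:9])=[O:2]>>C[Se:8][O:2][CH2:9][C:4]([N+](=O)[O-])=[CH2:3]`, the bond to be made is C9-O2 and the bond to be broken is C3-Se8.

As drawn, from left to right, this step is a [2,3]-sigmatropic rearrangement of an allylic sulfoxide or selenoxide (the Mislow-Evans type).

What is the starting molecule? It is a selenoxide with a three-carbon chain on selenium. Se8 bears a methyl group, a double bond to O2 and the methylene carbon C3, and it is drawn as a stereocentre. C3 is joined to C4, and C4 is joined by a double bond to the terminal methylene carbon C9. C4 also bears a nitro group, drawn with a positive nitrogen and a negative oxygen. The molecule holds no ring.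

Where do the two atoms of the new bond stand as drawn? O2 sits on selenium and C9 at the end of the chain, and the path from one to the other runs through Se8, C3 and C4. At the saddle point the reacting atoms form a ring of five atoms: O2, Se8, C3, C4 and C9.

Which other bonds change? C4-C3 rises to a double bond. C9-C4 drops to a single bond. Se8-O2 drops to a single bond. The methyl group stays on Se8 and the nitro group stays on C4.

What is new in the product? C9 now bears O2 and two hydrogens, and O2 links C9 to Se8, which carries two single bonds and no stereo mark. C3 is now the terminal methylene carbon of the double bond to C4.

Both barriers are electronic energies in the gas phase, counted from the reactant at its lowest located minimum, on geometries from B3LYP-D3(BJ)/def2-SVP.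

6.0 kcal/mol at B3LYP-D3(BJ)/def2-SVP, 11.8 kcal/mol at ωB97M-V/def2-TZVP: this step's barrier moves by +5.8 kcal/mol between the two. That move has a median of +12.1 kcal/mol in its class (114 steps computed alike) and runs from +7.4 kcal/mol to +13.5 kcal/mol in eight of ten: this step lies under the lower end of that span. For a next step of this class computed alike: add the class's median to the barrier at B3LYP-D3(BJ)/def2-SVP and allow for 4.7 kcal/mol: in eight of ten or more of these steps the sum lay that near the barrier at ωB97M-V/def2-TZVP. This step's own sum, 18.1 kcal/mol, misses its barrier at ωB97M-V/def2-TZVP by 6.3 kcal/mol: more than the allowance; without the median added the miss is 5.8 kcal/mol; this step is itself among the 114 steps counted.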